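The forecaster saw the structures, the bonds that change, the level and the medium, and it saw no energy, no length and no bond order from the calculation. The reaction as drawn is `Fc1ccc([N:4]=[N+:3]=[N-:7])cc1.CC(=O)OC[C:2]#[C:9]C>>CC(=O)OC[c:2]1[n:7][n:3][n:4](-c2ccc(F)cc2)[c:9]1C`. The step drawn here, read from left to right, is a 1,3-dipolar cycloaddition of an azide to an alkyne. Here partner A is `[N-:7]=[N+:3]=[N:4]c1ccc(F)cc1`, which bears N3, N4 and N7, and partner B is `C[C:9]#[C:2]COC(C)=O`, which bears C2 and C9. In the azide chain, N3 stands between N4 and N7; N4 carries an aryl ring with fluorine in the para position, and N7 is the terminal atom. The triple bond joins C2, which bears the acetoxymethyl group, to C9, which bears a methyl group. Two bonds form, N4-C9 and N7-C2, and the product holds a five-membered ring of three nitrogens and two carbons.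

The forecaster reasoned that the linear azide would have to bend considerably. It reasoned that the alkyne carbons would have to bend away from linearity before the new bonds were well formed. The forecaster judged that the groups on C2 and C9 would give no strong electronic activation. It thought that the fluorinated aryl group would neither strongly raise nor strongly lower the barrier. The forecaster expected a barrier in the range typical of an unactivated internal alkyne with an aryl azide. For the geometry, the two forming bonds were expected to be unequal. The forecaster mistook terminal N7 for the more nucleophilic end of the dipole, which in an azide is the substituted nitrogen, here N4. It expected N7-C2 to be the shorter of the two and N4-C9 the longer. Both bonds were expected to be still long at the saddle point. The forecaster pictured a ring only partly closed around an azide already appreciably bent. It concluded that the transition state would be central.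

In the calculation, the path has a single stage, and its saddle point has a single imaginary frequency of 366i cm-1. That mode involves both new contacts: of the stretching of the two forming bonds in the imaginary mode, N7-C2 makes up 66%. The optimised saddle point has N4-C9 measuring 2.28 Å at the transition state. The forecast of 2.28 Å for N4-C9 was exactly right, which counts as a hit. The other new contact appears with N7-C2 measuring 2.12 Å. The forecast of 2.17 Å for N7-C2 was 0.05 Å too long, which counts as a hit. In the closed ring of the product stand N4-C9 measuring 1.37 Å at the product end of the path and N7-C2 measuring 1.36 Å.

Bond orders come next, and by bond order is meant the Wiberg bond order in the IAO basis, by charge the IAO charge, at B3LYP-D3(BJ)/def2-SVP. The two new contacts have a bond order of 0.24 for N4-C9 at the transition state and a bond order of 0.31 for N7-C2. Inside the partners stand a bond order of 1.42 for N4-N3, a bond order of 2.11 for N3-N7 and a bond order of 2.46 for C9-C2. Along the path, N4-C9 stands at 19% of its change in bond order, and N7-C2 stands at 24% of its change in bond order. Read as a pair, at the transition state, N7-C2 and N4-C9 are about equally far along. As a mean over both, the two forming bonds have made 21% of their change in bond order on average at the transition state. The blind forecast that the transition state would be central does not hold: the saddle point is early.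

Turning to energies, what follows is electronic energy at ωB97M-V/def2-TZVP on geometries from B3LYP-D3(BJ)/def2-SVP in the gas phase, with each barrier counted from the complex of the two partners, wherever nothing else is named. The frontier orbitals of the first molecule are the HOMO of partner A at -6.4 eV at B3LYP-D3(BJ)/def2-SVP and the LUMO of partner A at -1.2 eV at B3LYP-D3(BJ)/def2-SVP. Those of the second are the HOMO of partner B at -7.1 eV at B3LYP-D3(BJ)/def2-SVP and the LUMO of partner B at 0.2 eV at B3LYP-D3(BJ)/def2-SVP. Set side by side, the gap from the HOMO of partner A to the LUMO of partner B at B3LYP-D3(BJ)/def2-SVP, 6.6 eV, is larger than the gap from the HOMO of partner B to the LUMO of partner A at B3LYP-D3(BJ)/def2-SVP, 5.9 eV. On charge, partner A has taken up 0.05 e of charge at the transition state, and partner B has given up 0.05 e of charge at the transition state.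

Across the whole step, the calculation gives a reaction energy of -66.2 kcal/mol in electronic energy between the minima at the two ends of the path at ωB97M-V/def2-TZVP//B3LYP-D3(BJ)/def2-SVP in the gas phase. The energy of reaching the saddle point can be split into the deformation of each partner and their attraction in that shape. The 19.1 kcal/mol of electronic energy to distort partner A, the 9.1 kcal/mol of electronic energy to distort partner B and the electronic interaction energy of -14.9 kcal/mol between them add up to the barrier of 13.3 kcal/mol in electronic energy above the separated molecules at B3LYP-D3(BJ)/def2-SVP in the gas phase. The climb from the complex comes out as a barrier of 25.1 kcal/mol in electronic energy above the complex of the two partners at ωB97M-V/def2-TZVP//B3LYP-D3(BJ)/def2-SVP in the gas phase. The blind forecast of 27.0 kcal/mol for the barrier in electronic energy above the complex of the two partners at ωB97M-V/def2-TZVP//B3LYP-D3(BJ)/def2-SVP in the gas phase was 1.9 kcal/mol too high, which counts as a hit.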